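The question is how high the barrier of the step `CO[C@:4]([O-:9])([C:6](C)=[O:2])[CH:7]1CCCC1>>CO[C:4](=[O:9])[C@:6](C)([O-:2])[CH:7]1CCCC1` stands and what its transition state looks like. The forecaster could see the structures and was given the bonds that change. It also had the level, the medium and the question, and it had no computed energy, length or bond order.

As drawn, from left to right, this step is a 1,2-shift of a carbon group in the alkoxide adduct of an aliphatic 1,2-diketone, the migration step of the benzilic ester rearrangement.

On the left, C4 carries the methoxy group, the oxide oxygen O9, the ring carbon C7 of the cyclopentane and the ketone carbon C6. C6 carries a methyl group and the ketone oxygen O2, and the formal negative charge sits on O9. On the right, C7 is joined to C6, C4 is the carbon of an ester group with O9 as its carbonyl oxygen, and the negative charge sits on O2. C7-C6 forms and C4-C7 breaks. O9-C4 rises to a double bond, and C6-O2 drops to a single bond.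

The forecaster reasoned that the alkoxide oxygen on C4 would push C7 out as the ester carbonyl formed. The forecaster thought that the methoxy group should help, since C4 would become an ester carbonyl. It argued that the ketone carbon C6 should be readily attacked, with O2 taking up the charge. The forecaster judged that a secondary ring carbon would support partial positive character better than a methyl group would. It assumed that the cyclopentane ring would need no distortion. The forecaster inferred that the step should release energy, since the product would be a tertiary alkoxide. From all this it concluded that the barrier of this intramolecular shift should be easy to cross. For the saddle point the forecaster pictured a compact bridge with C7 spanning C4 and C6 and both partial bonds present at once. It expected the breaking bond C4-C7 to be somewhat shorter than the forming bond C7-C6. It thought that the two partial bonds would be comparably developed, and it judged the transition state to be central.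

Now the barrier. What follows is free energy (low modes after Grimme, 1 atm) at ωB97M-V/def2-TZVP on geometries from B3LYP-D3(BJ)/ma-def2-SVP (with p functions on hydrogen) in a conductor-like polarizable continuum model of water wherever nothing else is named, with each barrier counted from the minimum at the reactant end of the path; the geometries were optimised in that medium too. For this step the calculation gives a barrier of 23.0 kcal/mol in free energy (low modes after Grimme, 1 atm) above the minimum at the reactant end of the path at ωB97M-V/def2-TZVP//B3LYP-D3(BJ)/ma-def2-SVP (with p functions on hydrogen) in a conductor-like polarizable continuum model of water. The blind forecast of 12.0 kcal/mol for the barrier in free energy (low modes after Grimme, 1 atm) above the minimum at the reactant end of the path at ωB97M-V/def2-TZVP//B3LYP-D3(BJ)/ma-def2-SVP (with p functions on hydrogen) in a conductor-like polarizable continuum model of water was 11.0 kcal/mol too low.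

Take the breaking bond next. The path opens with a C4-C7 distance of 1.55 Å at the reactant end of the path, and the optimised saddle point has a C4-C7 distance of 2.16 Å at the transition state. The forecast of 2.05 Å for C4-C7 was 0.11 Å too short, which counts as a hit.

On the forming side, the path ends with a C7-C6 distance of 1.56 Å at the product end of the path, and the saddle point has a C7-C6 distance of 2.32 Å at the transition state. The forecast of 2.15 Å for C7-C6 was 0.17 Å too short.

That leaves the look of the transition state. Charges are IAO charges and bond orders are Wiberg bond orders in the IAO basis, at B3LYP-D3(BJ)/ma-def2-SVP (with p functions on hydrogen). The saddle point carries C7-C6 with a bond order of 0.24 at the transition state and C4-C7 with a bond order of 0.37. In the same structure the carbon-oxygen bonds appear as O9-C4 with a bond order of 1.43 and C6-O2 with a bond order of 1.52. C7-C6 has made 25% of its change in bond order. C4-C7 has made 60% of its change in bond order. At the transition state, C4-C7 is further along than C7-C6. By this measure the two partial bonds are less evenly developed than the forecaster expected. On average the two forming and breaking bonds stand at 43% of their change in bond order at the transition state. The blind forecast that the transition state would be central holds: the saddle point is central.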